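The bonds to be made and changed carry their atom labels in `C=CC[N+:7](=[CH2:6])[O-:3].FC(F)(F)[C:9]#[C:1]C(F)(F)F>>C=CC[N:7]1[CH2:6][C:9](C(F)(F)F)=[C:1](C(F)(F)F)[O:3]1`. As drawn, from left to right, this step is a 1,3-dipolar cycloaddition of a nitrone to an alkyne. Two bonds have to form, C6-C9 and O3-C1. As drawn, C6-N7 drops to a single bond and C9-C1 drops to a double bond, while N7-O3 is drawn single on both sides. Neither side of the drawing shows a bond that breaks outright.

The nitrone `C=CC[N+:7](=[CH2:6])[O-:3]` carries a formal positive charge on N7 and a formal negative charge on O3. Three groups stand on N7: O3, the methylene carbon C6 joined by a double bond, and an allyl group joined by a single bond. C6 bears two hydrogens and nothing else. The carbon-carbon double bond of the allyl group stands on neither list of changes and appears unaltered in the product.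

The alkyne `FC(F)(F)[C:9]#[C:1]C(F)(F)F` has the triple bond C9-C1, and each of these two carbons bears one trifluoromethyl group. Exchanging C9 and C1 gives the same molecule, so the two ways of pairing the ends of the nitrone with the alkyne carbons lead to one product.

The three-atom unit C6, N7, O3 meets the alkyne at both of its ends: at the saddle point the reacting atoms form a ring of five atoms.

New in the neutral product `C=CCN1CC(C(F)(F)F)=C(C(F)(F)F)O1` is a five-membered ring with nitrogen and oxygen adjacent, its carbon-carbon double bond carrying the two trifluoromethyl groups, and the formal charges are gone.

Counted from the complex of the two partners: electronic energies, gas phase, geometries from B3LYP-D3(BJ)/def2-SVP throughout. At B3LYP-D3(BJ)/def2-SVP the saddle point lies 3.8 kcal/mol below the separated molecules and above the complex to which they first bind, 9.6 kcal/mol below them: the barriers here count from that complex. The depth of the complex is no sharp number here: in a double-zeta basis close partners borrow each other's basis functions, and that lowers both the complex and the transition state by a few kcal/mol against the separated molecules. This step's barrier reads 5.8 kcal/mol at B3LYP-D3(BJ)/def2-SVP and 7.4 kcal/mol at B3LYP-D3(BJ)/def2-TZVP, a move by +1.6 kcal/mol. For that change the class's median is +2.1 kcal/mol over 230 steps computed alike; eight of ten lie between +1.3 kcal/mol and +2.6 kcal/mol; this step lies inside that span. In eight of ten or more of these steps the class's median, added to the barrier at B3LYP-D3(BJ)/def2-SVP, gave the barrier at B3LYP-D3(BJ)/def2-TZVP to within 0.8 kcal/mol: on a next step of the class computed alike allow for that much. For this step too the sum came within the allowance: 7.9 kcal/mol, 0.5 kcal/mol from its barrier at B3LYP-D3(BJ)/def2-TZVP; with nothing added the two barriers lie 1.6 kcal/mol apart; this step is itself among the 230 steps counted.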